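`Br[C:4]#[N+:9][O-:8].C[C:5](c1ncco1)=[O:1]>>C[C@@:5]1(c2ncco2)[O:8][N:9]=[C:4](Br)[O:1]1`

`[CH:4]#[N+:9][O-:8].C[C:5](c1ncco1)=[O:1]>>C[C@:5]1(c2ncco2)[O:8][N:9]=[CH:4][O:1]1`

One class holds both reactions shown: taken from left to right as drawn, either one is a 1,3-dipolar cycloaddition of a nitrile oxide to a carbonyl group.

Both the bromo member and the hydrogen member have the same ketone on the left-hand side: C5 carries a methyl group and an oxazole ring and is double-bonded to O1. Beside the ketone stands the nitrile oxide, a chain of C4, N9 and O8 with a triple bond C4-N9, a formal positive charge on N9 and a formal negative charge on O8. The right-hand side of each reaction is a single neutral molecule built on a ring of five atoms, which run C4, N9, O8, C5, O1. Two bonds form, C4-O1 and O8-C5, and they close this ring. C4-N9 is a double bond on the right-hand side, and O1-C5 drops to a single bond. Both formal charges are gone, and every pair of atoms bonded on the left-hand side remains bonded on the right-hand side. The one group changed is the substituent on C4: a bromine atom in the bromo member, a hydrogen atom in the hydrogen member. On each side it sits directly on C4, an atom whose bonds change. On the right-hand side it stands three bonds from C5, by way of C4 and O1.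

The structures of reactants and products were optimised once, in the gas phase, and both media use them; both reaction energies are defined alike: the difference between the separate, relaxed molecules of the two sides, with the left-hand side subtracted; lower means more negative or less positive, and a lower member is named only where the two differ by more than 1.0 kcal/mol; only the medium changes; the reaction energies stay electronic and at B3LYP-D3(BJ)/def2-SVP.

In the gas phase, -32.2 kcal/mol is computed as the reaction energy of the bromo member, -28.0 kcal/mol as that of the hydrogen member, so that the bromo member lies 4.2 kcal/mol lower.

In a conductor-like polarizable continuum model of acetonitrile the bromo member shows a reaction energy of -29.2 kcal/mol, the hydrogen member one of -25.3 kcal/mol; the difference comes to 3.9 kcal/mol, and the lower value belongs to the bromo member.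

The difference, the hydrogen member's reaction energy less the bromo member's, is itself a reaction energy: that of a formal exchange, the hydrogen member's reaction run forwards and the bromo member's run backwards.

The bromo member's reaction energy shifts by +3.0 kcal/mol between the gas phase and the conductor-like model of acetonitrile; the hydrogen member's shifts by +2.7 kcal/mol; the difference between the two changes by 0.3 kcal/mol, from +4.2 kcal/mol to +3.9 kcal/mol.

In this class, where 42 pairs of 42 reactions are counted, 0.4 kcal/mol is the median size of a difference's change, 2.7 kcal/mol that of a reaction energy's shift; in eight pairs out of ten the change is 0.7 kcal/mol or less; a lower member can be named in the gas phase in 40 pairs: in the conductor-like model of acetonitrile the same member is lower in 37, the other in none, and the call is too close in 3; that count includes this pair.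

On a further pair from this class, the difference in the conductor-like model of acetonitrile can be put equal to the one in the gas phase, a rule that is off by 0.7 kcal/mol or less eight times out of ten; the lower member stays the lower in 37 of 40 pairs that can be ranked; one reaction energy alone shifts by 2.7 kcal/mol in the median, at least double the 0.4 kcal/mol of a difference; the 0.7 kcal/mol reflects how the differences scatter, not how accurate the continuum model is.

In this pair the difference changes by 0.3 kcal/mol, within the rule's 0.7 kcal/mol; and the bromo member keeps the lower reaction energy from the gas phase to the conductor-like model of acetonitrile.

How often such an estimate holds was counted on some computed cases of the class; for further cases it may hold less often.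

The gas-phase reaction energies are better taken from ωB97M-V/def2-TZVP, which on the same geometries gives -41.5 kcal/mol for the bromo member and -35.8 kcal/mol for the hydrogen member.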